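`C[C@@:8]12CC[C@@H:3]([N:9]=[N:1]1)[N:6]=[N:2]2>>C[C:8]1=[N:1][N:9]=[CH:3]CC1.[N:6]#[N:2]`

`COC(=O)O[C@H]1C[C@@H:3]2[N:9]=[N:1][C@@:8]1(C)[N:2]=[N:6]2>>COC(=O)O[C@H]1C[CH:3]=[N:9][N:1]=[C:8]1C.[N:6]#[N:2]`

One class holds both reactions shown: taken from left to right as drawn, either one is a retro-Diels-Alder loss of dinitrogen from the bridged adduct of an azine and an alkene or allene.

The single change between the two structures lies at one carbon of the two-carbon bridge: where the hydrogen member has a hydrogen, the methoxycarbonyloxy member has a methoxycarbonyloxy group, bound through an oxygen atom. On the left-hand side of each reaction stands one bridged molecule whose bridgehead carbons, C8 and C3, are joined by three bridges: N1 and N9, N2 and N6, and the two carbons. The right-hand side of each reaction holds two molecules. One is dinitrogen, formed from N2 and N6. The other is a six-membered ring of four carbons and two nitrogens. In both reactions C8-N2 breaks and N6-C3 breaks, and no new connection between atoms appears. C8-N1 and C3-N9 rise to double bonds, N2-N6 rises to a triple bond, and N9-N1 drops to a single bond. In the methoxycarbonyloxy member the carbon bearing the group is bonded directly to C8 on both sides, and one ring carbon separates it from C3. The group thus stands next to an atom whose bonds change, on neither side on such an atom itself.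

A difference of 1.0 kcal/mol or less is too close to call; above that, the lower reaction energy is the more negative or less positive one; either member's reaction energy is a difference between the separate, relaxed molecules of the two sides: right-hand side less left-hand side; the level B3LYP-D3(BJ)/def2-SVP and the gas phase are common to the four reaction energies; structures are not part of the comparison: reactants and products are those of B3LYP-D3(BJ)/def2-SVP, and so are the harmonic frequencies; each free energy is that of ideal gases at 1 atm and 298.15 K; one molecule ends as two in both reactions: translation and rotation are gained at the cost of vibration, a gain of entropy that the free energy counts and the electronic energy does not. For the reaction energy in electronic energy the calculation returns -32.3 kcal/mol for the hydrogen member and -33.2 kcal/mol for the methoxycarbonyloxy member; the two differ by 0.9 kcal/mol: too close to call. In free energy the hydrogen member shows a reaction energy of -47.5 kcal/mol, the methoxycarbonyloxy member one of -48.7 kcal/mol; the difference comes to 1.2 kcal/mol, and the lower value belongs to the methoxycarbonyloxy member. On paper, the methoxycarbonyloxy member's reaction forwards and the hydrogen member's backwards add up to an exchange, whose energy is the methoxycarbonyloxy member's reaction energy less the hydrogen member's. The shifts from electronic energy to free energy are -15.2 kcal/mol (the hydrogen member) and -15.5 kcal/mol (the methoxycarbonyloxy member); with its sign, the difference is -0.9 kcal/mol before and -1.2 kcal/mol after the change, 0.3 kcal/mol apart. Within the class (416 counted pairs from 385 reactions), a reaction energy shifts by 15.3 kcal/mol in the median, a difference by 0.2 kcal/mol (sizes only); eight in ten differences change by 0.4 kcal/mol at most; of 191 pairs with a lower member in electronic energy, that member is still the lower in free energy in 174, the other one in none, and the call is too close in 17; the pairs counted for the class include this pair. Looking ahead to the next pair of this class, no correction is applied: the difference in electronic energy is taken over in free energy, and eight times out of ten that misses by 0.4 kcal/mol or less; in 174 of the 191 ranked pairs the lower member stays the same; for a single reaction energy the median shift is 15.3 kcal/mol: at least twice a difference's 0.2 kcal/mol; what is measured is the change of the kind of energy, not the error of the harmonic treatment. For this pair the rule is off by 0.3 kcal/mol, a miss within the 0.4 kcal/mol that covers eight pairs in ten; the call is too close in electronic energy; in free energy the lower reaction energy belongs to the methoxycarbonyloxy member.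

How often such an estimate holds was counted on some computed cases of the class; for further cases it may hold less often.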